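The step as drawn is `CCC/[C:3](=[N:7]\C)[C:8](C)=[N+:1]=[N-:4]>>CCC[c:3]1[n:7](C)[n:4][n:1][c:8]1C`. The step drawn here, read from left to right, is a ring closure of an alpha-diazoimine to a 1,2,3-triazole. One bond has to be made, N7-N4, and the drawing marks none as broken. N7-N4 joins the imine nitrogen N7 to the terminal diazo nitrogen N4 and closes a five-membered ring of C3, N7, N4, N1 and C8. In the same step N7-C3 and C8-N1 drop to single bonds, and C3-C8 rises to a double bond. The reactant is an open-chain molecule in which an imine and a diazo group stand on the adjacent carbons C3 and C8. N7 carries a methyl group, C3 a propyl chain and C8 a second methyl group. Across the imine double bond, the methyl group on N7 is drawn cis to the propyl chain on C3. The diazo group is drawn with a formal positive charge on the inner nitrogen N1 and a formal negative charge on N4. The product `CCCc1c(C)nnn1C` is an isomer of the reactant `CCC/C(=N\C)C(C)=[N+]=[N-]`: a neutral triazole with no formal charge on any atom. The geometries, the harmonic frequencies and the energies all come from one level, B3LYP-D3(BJ)/def2-SVP in the gas phase; for both reaction energies the reactant side's energy is taken off the product side's: a difference between the reactant and the product, each at its lowest located minimum; the class is one in which one molecule becomes another; 298.15 K, every species an ideal gas at 1 atm. This step has an electronic reaction energy of -26.1 kcal/mol; in free energy it stands at -23.6 kcal/mol: a correction of +2.5 kcal/mol. By itself the entropy term is +1.3 kcal/mol: no molecule is gained or lost, so little free motion is traded for vibration or back; zero-point energy and thermal enthalpy make up the other +1.2 kcal/mol of the correction. Taking every class together, over 14,077 computed steps in which one molecule becomes another, none larger than 26 non-hydrogen atoms, the corrections have their median at 0.0 kcal/mol; -1.7 kcal/mol to +2.8 kcal/mol holds four in five; without a class to go by, the estimate is the electronic reaction energy itself, give or take 2.8 kcal/mol. Set apart as this class, 92 counted steps show a median correction of +3.1 kcal/mol, with +2.3 kcal/mol to +3.7 kcal/mol for four in five; the step told here stands inside that range. For a further step of the class: add 3.1 kcal/mol to its electronic reaction energy to obtain the one in free energy; margin 0.8 kcal/mol (how far that range reaches from its median); what the margin covers is the correction's spread, not the error of a reaction energy. This step by the coarser rule: -26.1 kcal/mol unchanged, against -23.6 kcal/mol from the calculation, a gap of 2.5 kcal/mol, inside that rule's margin of 2.8 kcal/mol. By the class's rule the estimate is -26.1 kcal/mol plus 3.1 kcal/mol, or -23.0 kcal/mol: a gap of 0.6 kcal/mol to the computed -23.6 kcal/mol, inside that rule's margin of 0.8 kcal/mol; the nearer estimate is the class's.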